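A: How high is the barrier for this step?

B: Start from the drawing, methyl acrylate held on an arylpalladium bromide: `[Pd:2]<-1([c:5]2ccc(cc2)OCCOc2nc3ccccc3s2)(<-[P:3](C(C)C)(C(C)C)C(C)C)([Br:6])<-[CH2:1]=[CH:4]1C(OC)=O>>[Pd:2]<-1(<-[P:3](C(C)C)(C(C)C)C(C)C)([C@H:4]([CH2:1][c:5]21ccc(OCCOc1sc3c(cccc3)n1)cc2)C(OC)=O)[Br:6]`.

A: What sits on the metal?

B: The ligands on Pd2 at the start include triisopropylphosphine and bromide. Pd2 also holds the aryl ring through C5 and the alkene through C1 and C4, with the ester on C4 and a benzothiazole at the end of the chain on the aryl ring. The alkene starts in the plane of the other ligands, so no turn from an upright form is in the barrier.

A: And what happens?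

B: What happens here is the shift of an aryl carbon from palladium to a bound alkene. In the drawing C5-C1 forms while Pd2-C1 breaks and Pd2-C5 loosens.

A: Which method?

B: Behind the geometries and energies stands OrbMol v2, a neural network potential.

A: And the forecast?

B: The forecaster was given the drawing, the kind of step, the method and a note on the starting form, and no number. The forecaster pictured the aryl group sliding directly onto C1, the unsubstituted end, and leaving Pd2 on C4, the carbon bearing the ester. It took C1 as the electrophilic end of an electron-poor acrylate and the para-alkoxy aryl as a fairly electron-rich migrating group, and both seemed likely to ease the step. Against that it set a neutral metal, less electrophilic than a cationic one, and an acrylate held firmly by back-donation that had to be partly given up. It allowed the phosphine some steric push without blocking the path, and gave the remote benzothiazole tail almost no part. It pictured a fairly early to central saddle point, with the aryl still bonded through its ipso carbon as it migrated. For the end it counted a carbon-carbon sigma bond gained for an alkene pi bond, an alkyl stabilised by the ester, and a vacant site partly filled by the carbonyl oxygen, the aryl ring or an agostic contact.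

A: And the calculation?

B: OrbMol v2 aims to copy ωB97M-V/def2-TZVPD; a small network taught at that level on similar steps corrected its electronic energies.

A: How high, then?

B: Barriers are counted from the starting minimum, in gas-phase electronic energy, where nothing else is named. The path crosses a saddle point 12.3 kcal/mol above the start in electronic energy. The path was followed from one initial conformer. On the barrier in electronic energy the forecaster said 16.0 kcal/mol, which is 3.7 kcal/mol too high. The step costs 13.2 kcal/mol as the free energy of activation at 298 K and one atmosphere (low modes treated after Grimme). The correction enters the electronic energy only, and the thermal terms are the potential's own.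

A: And the end of the step?

B: Counted from the start, the final form is 14.5 kcal/mol lower in electronic energy. In free energy at 298 K the end lies at -12.6 kcal/mol against the start. On the end minus the start in electronic energy the forecaster offered -18.0 kcal/mol, which is 3.5 kcal/mol too low. The final form faces a barrier that comes to 26.8 kcal/mol in electronic energy for the way back. C5 stays on Pd2 at the end in a looser hold, drawn as an arrow. On Pd2, C5 lies opposite Br6 at the start and C4 opposite P3 at the end; rearranged forms were not examined.

A: And the distances?

B: C5-C1 is 2.70 Å before the step, 1.99 Å at the saddle point and 1.52 Å after the step. On C5-C1 in the transition state the forecaster said 2.03 Å, which is 0.04 Å too long. Before the step Pd2-C5 is 2.03 Å, at the saddle point 2.12 Å. On Pd2-C5 in the transition structure the forecaster said 2.08 Å, which is 0.04 Å too short. Before the step Pd2-C1 is 2.45 Å, at the saddle point 2.35 Å, after the step 2.66 Å. At the saddle point Pd2-C4 is 2.14 Å, after the step 2.05 Å. At the transition state C4-C1 measures 1.42 Å; it is 1.35 Å before the step and 1.52 Å after the step. Pd2-P3 is 2.29 Å before the step, 2.35 Å in the transition state and 2.43 Å after the step. Pd2-Br6 passes from 2.53 Å through 2.47 Å at the saddle to 2.45 Å. Just this step of the cycle was calculated.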